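A: The forecaster could see the two drawn structures, the list of changing bonds and the question asked of it. It could see no energy, no length and no bond order from any calculation.

B: What do the structures themselves say?

A: The reactant is `N[C:2](=[CH2:7])[C:5](N)=[CH2:8]`, an open chain of four carbons with an amino group on C2 and another on C5. The product is `N[C:2]1=[C:5](N)[CH2:8][CH2:7]1`, a ring of four carbons. C8-C7 forms between the two methylene ends. C5-C8 drops to a single bond, C2-C7 drops to a single bond, and C5-C2 rises to a double bond.

B: How did the forecaster argue toward a barrier?

A: The forecaster reasoned that closing a small ring costs energy and gives up part of the conjugation of the open chain. It expected the product to lie above the reactant and the forward barrier to be large. The forecaster thought that the amino groups would stabilise both sides alike, so that they should reduce the barrier only slightly.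

B: And the geometry at the saddle point?

A: The forecaster pictured the methylene carbons as partly pyramidalised and twisted, and it expected C8-C7 to have come a good part of its change from nonbonded separation to a single bond. The forecaster reasoned that a high-lying product would shift the transition state toward the product side, but it judged that the geometry should be called central.

B: Then let us have the source of the numbers.

The RGD1 data set gives the saddle point and the energies: electronic energies at B3LYP-D3/TZVP in the gas phase, each side as the set optimised it. Ours, on the set's geometries, are the bond orders (Wiberg, IAO basis) and the IAO charges, at B3LYP-D3(BJ)/def2-SVP. The set assigned the saddle point to this reaction with a trained classifier, and it reports no path followed from it at a DFT level.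

A: Begin with the new bond. The optimised saddle point has a C8-C7 distance of 2.13 Å at the transition state. On that length, the forecast of 2.15 Å for C8-C7 came out 0.02 Å too long, which counts as a hit.

B: What of the bond orders around the four reacting atoms?

A: The analysis finds C8-C7 with a bond order of 0.63, next to C5-C2 with a bond order of 1.43. The two former double bonds appear as C5-C8 with a bond order of 1.28 and C2-C7 with a bond order of 1.28.

B: How far has the new bond come?

A: In share of its change, C8-C7 has made 62% of its change in bond order. The blind forecast that the transition state would be central does not hold: this is a late transition state.

B: Now the energies. Where does the product stand?

A: The calculation gives a reaction energy that comes to 13.8 kcal/mol. The way back has a 29.7 kcal/mol reverse barrier above the product.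

B: And the forward climb?

A: It comes out as a barrier above the reactant that comes to 43.5 kcal/mol. As to its height, the blind forecast of 40.0 kcal/mol for the barrier came out 3.5 kcal/mol too low.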